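At the reactant end of the path, before any bond has started to change, there is a single molecule, a cyclopentadiene ring with one saturated carbon. The reaction as drawn is `C[C@:5]1([CH:4]=O)[CH:7]=[CH:2][CH:6]=[C:8]1C(=O)C(F)(F)F>>C[C:5]1=[C:8](C(=O)C(F)(F)F)[CH:6]=[CH:2][C@@H:7]1[CH:4]=O`. As drawn, from left to right, this step is a [1,5]-sigmatropic shift of an acyl group around a cyclopentadiene ring.

The ring of the drawn reactant, `C[C@:5]1([CH:4]=O)[CH:7]=[CH:2][CH:6]=[C:8]1C(=O)C(F)(F)F`, has five members: C5, C7, C2, C6 and C8. C5 is the saturated ring atom. It has four carbon neighbours: a methyl group, the formyl carbon C4, and the ring atoms C7 and C8. The ring double bonds lie between C7 and C2 and between C6 and C8, and a single bond joins C2 to C6. C7, C2 and C6 each carry one hydrogen. C8 carries a trifluoroacetyl group, whose carbonyl carbon is bonded directly to the ring. In the reactant, then, the formyl group and the trifluoroacetyl group stand on adjacent ring atoms.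

In this step the formyl group moves from C5 to C7, the ring neighbour of C5 on the side away from C8. C4-C5 breaks and C4-C7 forms; C4 has its hydrogen and its oxygen on both sides of the equation. One bond forms and one breaks, and the other four bonds that change lie in the ring. C5-C8 rises to a double bond, and C2-C6 rises to a double bond. C7-C2 drops to a single bond, and C6-C8 drops to a single bond.

The product, `C[C:5]1=[C:8](C(=O)C(F)(F)F)[CH:6]=[CH:2][C@@H:7]1[CH:4]=O`, is again a cyclopentadiene ring, with its saturated carbon now at C7, which bears one hydrogen and the formyl group. The drawn stereocentre is C5 in the reactant and C7 in the product. The two drawings fix the ends of the path and the list of bonds that differ between them. Of the ring atoms whose bonding changes, C5 bears the methyl group at both ends of the path, C8 bears the trifluoroacetyl group at both ends, and C2 and C6 bear one hydrogen each.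

Counted from the minimum at the reactant end of the path, the energies are electronic, at B3LYP-D3(BJ)/def2-SVP in the gas phase; how far a bond has come is measured by the share made of its change in Wiberg bond order from end to end of the path. 14.4 kcal/mol up to the saddle point, +1.5 kcal/mol from end to end of the path. The saddle point in numbers: C4-C7 1.90 Å (bond order 0.43) and C4-C5 1.93 Å (bond order 0.39). There the two forming and breaking bonds have come 52% of their way on the mean; in its class, 97 steps computed alike, the median is 50% and eight of ten lie between 48% and 52%: this step lies at the upper edge of that span, within a point of its end. Up to a reaction energy of -1.7 kcal/mol, their median, these steps make up the half with the lower reaction energies, with saddle points at a median of 49%; the other half at 50%: within a point of each other: in this class the two halves do not part; this step is of the half with the higher reaction energies. Its class beside two others computed alike, in the order of their median reaction energies; each gives that median and the median of how far the bonds have come at the saddle points: a Diels-Alder reaction with an alkyne as the dienophile, 78 steps: -54.9 kcal/mol, 29%; a 4 pi electrocyclic ring closure of a pentadienyl cation, 55 steps: -19.9 kcal/mol, 29%; this step's class, 97 steps: -1.7 kcal/mol, 50%. On a next step of this step's class allow for 2 points to either side of the class's median: eight of ten or more of its steps lie within that.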